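In `CS[C:1](=[S:4])[O:3][C@H:7](C#N)[CH3:9]>>CS[C:1]([SH:4])=[O:3].N#C[CH:7]=[CH2:9]`, the cyano group sits on C7, the carbon that carries O3, and a methylthio group sits on C1, next to O3 and S4. As drawn, from left to right, this step is a Chugaev elimination. The left side is one molecule, a xanthate ester: C1 is double-bonded to the thione sulfur S4 and single-bonded to O3, and O3 links C1 to C7. C7 also bears one hydrogen and the methyl group whose carbon is C9, and H9 is one of that group's hydrogens. The right side holds two molecules: acrylonitrile, `[CH2:9]=[CH:7]C#N`, and a carbonyl compound with the methylthio group and a sulfanyl group on C1, `CS[C:1](=[O:3])[SH:4]`. H9 passes from C9 to S4: H9-S4 is new, and H9-C9 is gone, as is C7-O3. C9-C7 rises to a double bond, O3-C1 rises to a double bond, and C1-S4 drops to a single bond. H9, C9, C7, O3, C1 and S4 make up the ring of six atoms at the transition state. All energies are electronic energies in the gas phase; the geometries come from B3LYP-D3(BJ)/def2-SVP and stay the same at both levels; by reaction energy is meant the difference between the separate, relaxed molecules of the two sides. At B3LYP-D3(BJ)/def2-SVP this step's reaction energy is 9.9 kcal/mol; at ωB97M-V/def2-TZVP it is 8.8 kcal/mol; that is a shift of -1.1 kcal/mol. For this class (148 counted steps), the median shift is -2.2 kcal/mol, with eight of ten between -3.2 kcal/mol and -0.7 kcal/mol; among those counted, this step lies inside that span. With a further step of this class in hand, the reaction energy at ωB97M-V/def2-TZVP is estimated as the one at B3LYP-D3(BJ)/def2-SVP less 2.2 kcal/mol, with a margin of 1.5 kcal/mol (how far that span reaches from its median); that margin is on the change of level alone. For this step the rule yields 9.9 kcal/mol less 2.2 kcal/mol, that is 7.7 kcal/mol; at ωB97M-V/def2-TZVP the calculation gives 8.8 kcal/mol, a gap of 1.1 kcal/mol, inside the margin.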